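`N#CC[N:9]=[N+:8]=[N-:5].C[C:4]#[C:7]C=O`

How far along its path does the saddle point of this step lie, and does the step go with others of its class?

Start with the ring of atoms in which the bonds change: at the saddle point the reacting atoms form a ring of five, N9, N8, N5, C7 and C4, and you can find each of those labels in the reaction as drawn, `N#CC[N:9]=[N+:8]=[N-:5].C[C:4]#[C:7]C=O>>C[c:4]1[n:9](CC#N)[n:8][n:5][c:7]1C=O`. As drawn, from left to right, this step is a 1,3-dipolar cycloaddition of an azide to an alkyne.

Now take the molecules one at a time. The azide, `N#CC[N:9]=[N+:8]=[N-:5]`, is a chain of three nitrogen atoms. N9 stands at the end joined to carbon, N8 stands in the middle with a formal positive charge, and N5 stands at the free end with a formal negative charge. On N9 sits a methylene group, and that methylene carries a cyano group. The alkyne, `C[C:4]#[C:7]C=O`, has a carbon-carbon triple bond between C4 and C7. C4 bears a methyl group, and C7 bears an aldehyde group. The product, `C[c:4]1[n:9](CC#N)[n:8][n:5][c:7]1C=O`, is a triazole that holds all five labelled atoms.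

Next, the bonds. Two bonds form in this step. N9-C4 forms between the nitrogen that carries the methylene group and the carbon that bears the methyl group. N5-C7 forms between the free end of the azide and the carbon that bears the aldehyde group. Each new bond therefore joins one end of the nitrogen chain to one end of the triple bond, and this closes the product's ring.

Three bonds change in order, and each of them stays between the same two atoms. These are N9-N8 and N8-N5, drawn as double bonds in the azide, and C4-C7, drawn as the triple bond of the alkyne. All three give up bond order along the path, and all three are ring bonds in the product. The methyl group, the aldehyde group and the cyanomethyl chain stay as drawn. In the product, the methyl group on C4 and the cyanomethyl chain on N9 stand on neighbouring ring atoms, and the aldehyde group on C7 stands next to N5.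

How far a bond has come means the share that it has made of its change in Wiberg bond order between the path's two ends; energies are electronic, at B3LYP-D3(BJ)/def2-SVP, in the gas phase, counted from the complex of the two partners. The step has a barrier of 18.2 kcal/mol and a reaction energy of -73.6 kcal/mol. The saddle point has N9-C4 at 2.14 Å (bond order 0.29) and N5-C7 at 2.24 Å (bond order 0.27). There the two forming bonds have come 22% of their way on the mean; in its class, 145 steps computed alike, the median is 22% and eight of ten lie between 21% and 24%: this step lies at that median. These steps split at their median reaction energy, -66.6 kcal/mol: the more downhill half has its saddle points at a median of 21%, the other half at 22%: in this class the two halves do not part clearly; this step is of the more downhill half. From class to class: of the 87 classes computed alike, the third whose median reaction energies are the most downhill (-107.9 kcal/mol to -31.5 kcal/mol) has its classes' saddle points at a median of 27%, the middle third 39%, the third at the uphill end (-9.5 kcal/mol to +39.7 kcal/mol) 51%; this step's class, at -66.6 kcal/mol, is of the first third; for related steps textbooks know this direction, the more downhill the earlier the saddle point, as the Hammond postulate.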